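The forecaster had the structures and the list of bonds that change. It had no energy, no length and no bond order from the calculation. I start where it started, with the step as drawn: `CO[C:1]1=[C:7](OC)[C@H:3](c2ccoc2)[C:6]1=O>>CO[C:1](/[C:7](OC)=[CH:3]\c1ccoc1)=[C:6]=O`.

The step drawn here, read from left to right, is an electrocyclic ring opening of a cyclobutenone to a vinylketene.

I read the left side. The ring has four atoms: C1, C7, C3 and C6. C1 and C7 share the ring double bond, and each carries a methoxy group. C6 is the carbonyl carbon, bonded to C1 and C3. C3 carries one hydrogen and a furan ring.

Now the right side. The four-membered ring is gone. C6-C3 breaks. C6-C1 rises to a double bond, so C1, C6 and the oxygen on C6 make up the ketene. C7-C3 rises to a double bond, and the furan ring now hangs on that new alkene. C1-C7 drops to a single bond. Four bonds change, and one of them breaks.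

The forecaster reasoned toward three things: a barrier, a distance and a position for the saddle point.

Take the barrier. The forecaster reasoned that the furan ring would conjugate with the new C7-C3 double bond. It reasoned that this should ease the radical-like or allylic character developing at C3. The methoxy group on C7 should help as well. That group would donate into the same emerging diene. The methoxy group on C1 would end up on the ketene terminus, where a donor should be less welcome. The forecaster concluded that the barrier should come out moderately below that of the bare ring.

Take the position. The forecaster judged that the opening would be close to thermoneutral. It concluded that the transition state would be central.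

Take the distance. The forecaster expected C6-C3 to be clearly stretched at the saddle point. It guessed one value from what it pictured for this class of opening.

I have those three commitments. Now I turn to the calculation, and I take one question at a time.

What kind of path is it? The path has a single stage.

Before any height, I fix the terms. The level is ωB97M-V/def2-TZVP//B3LYP-D3(BJ)/def2-SVP in the gas phase and the energies are given in electronic energy, unless something else is named; a barrier is counted from the minimum at the reactant end of the path.

I ask what a surrounding medium does to the climb. Going from the gas phase to the SMD (solvation model based on density) continuum model of toluene at B3LYP-D3(BJ)/def2-SVP, in electronic energy, raises the barrier, counted from the minimum at the reactant end of the path, by 1.1 kcal/mol. I try a second medium. Going from the gas phase to the SMD (solvation model based on density) continuum model of acetonitrile at B3LYP-D3(BJ)/def2-SVP, in electronic energy, raises the barrier, counted from the minimum at the reactant end of the path, by 1.5 kcal/mol.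

Now the height itself, level by level. The barrier in electronic energy above the minimum at the reactant end of the path in the gas phase, always with the saddle point and the minima on both sides as optimised at B3LYP-D3(BJ)/def2-SVP, comes to 25.9 kcal/mol at B3LYP-D3(BJ)/def2-SVP, 29.8 kcal/mol at M06-2X/def2-TZVP, 30.1 kcal/mol at PBE0-D3(BJ)/def2-SVP, 28.5 kcal/mol at PBE0-D3(BJ)/def2-TZVP and 30.8 kcal/mol at ωB97M-V/def2-TZVP. The blind forecast of 26.0 kcal/mol for the barrier in electronic energy above the minimum at the reactant end of the path at ωB97M-V/def2-TZVP//B3LYP-D3(BJ)/def2-SVP in the gas phase came out 4.8 kcal/mol too low. The two ends of the path come next. Here I read an 18.5 kcal/mol reaction energy in electronic energy between the minima at the two ends of the path at ωB97M-V/def2-TZVP//B3LYP-D3(BJ)/def2-SVP in the gas phase. At this level the opening is more uphill than the forecaster's guess of close to thermoneutral.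

I go to the geometry, and I take the breaking bond. In the optimised structures the ring opens from C6-C3 measuring 1.58 Å at the reactant end of the path to C6-C3 measuring 2.25 Å at the transition state. The forecast of 2.10 Å for C6-C3 came out 0.15 Å too short, which counts as a hit.

One distance is a thin view of a saddle point, so I want the electrons too. The bond orders are of Wiberg's kind, in the IAO basis and the charges are IAO charges, at B3LYP-D3(BJ)/def2-SVP.

I begin with the two ends of the breaking bond. The carbonyl carbon carries 0.33 e on C6 at the reactant end of the path and 0.35 e on C6 at the transition state. Its former partner carries -0.15 e on C3 at the reactant end of the path and -0.23 e on C3 at the transition state.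

Now the four bonds, one at a time. The saddle point has a C6-C3 bond order of 0.32. Around it stand a C6-C1 bond order of 1.34, a C7-C3 bond order of 1.27 and a C1-C7 bond order of 1.24. C6-C3 stands at 67% of its change in bond order. As to the place of the saddle point along the path, the blind forecast that the transition state would be central does not hold: the transition state is late.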